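Start with the bonds to be made and broken in `C[C:7](=[CH2:8])[C:9](c1ccccc1)=[N+:3]=[N-:1]>>C[C:7]1=[C:9](c2ccccc2)[N:3]=[N:1][CH2:8]1`. C8-N1 forms, and that is the one new bond. No two atoms bonded on the left come apart on the right. C8-C7 drops to a single bond. C7-C9 rises to a double bond. C9-N3 drops to a single bond.

Now read the left side as a chemist reads a bottle label. C7 carries the methyl group, is double-bonded to the methylene end C8 and is singly bonded to C9. C9 carries the phenyl ring and is tied to the diazo unit through N3. N3 has the formal positive charge, and N1, the terminal nitrogen, has the formal negative charge. The open chain runs C8, C7, C9, N3, N1, so closing it joins its two ends. On the right side the formal charges are gone, the methyl group stands on C7, the phenyl ring stands on C9, and C8 is a methylene group between C7 and N1. The new ring has five atoms.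

As drawn, from left to right, this step is a 1,5-electrocyclisation of a vinyldiazo compound to a 3H-pyrazole.

The pair of atoms to watch along the way is C8 and N1. A working chemist wants three things from the calculation: where the top of the path stands, how high it is, and what separates the two ends in energy.

What follows is electronic energy at B3LYP-D3(BJ)/def2-SVP in the gas phase wherever nothing else is named, with each barrier counted from the minimum at the reactant end of the path. The bond orders are of Wiberg's kind, in the IAO basis.

Look at C8-N1 on the path: at 25% of the stretch of the path in which the bonds change the electronic energy at B3LYP-D3(BJ)/def2-SVP in the gas phase is 18.9 kcal/mol above the minimum at the reactant end of the path, with C8-N1 at 2.41 Å (bond order 0.20).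

Where does the transition state lie? The transition state lies at 43% of the stretch of the path in which the bonds change.

How far has the bond change come there? Judged by how far the bond change has come at the transition state, 38% (under 40% early, over 60% late), the transition state is early; the per cent of the stretch says where it lies on the way, which is another measure.

How high is the top? In the calculation the climb comes out as a barrier of 22.6 kcal/mol in electronic energy above the minimum at the reactant end of the path at B3LYP-D3(BJ)/def2-SVP in the gas phase. Beside it stands a barrier of 23.7 kcal/mol in electronic energy above the minimum at the reactant end of the path at ωB97M-V/def2-TZVP//B3LYP-D3(BJ)/def2-SVP in the gas phase.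

The path runs in one stage.

At what point has C8-N1 passed the midpoint of its change? C8-N1 reaches half of its change at 51% of the stretch of the path in which the bonds change.

Now look at C8-N1 again: at 76% of the stretch of the path in which the bonds change the electronic energy at B3LYP-D3(BJ)/def2-SVP in the gas phase is 9.3 kcal/mol above the minimum at the reactant end of the path, with C8-N1 at 1.85 Å (bond order 0.81).

The point at 76% of that stretch is not the path's end: its energy stands 21.2 kcal/mol above the minimum at the product end of the path. The step has a reaction energy in electronic energy between the minima at the two ends of the path at B3LYP-D3(BJ)/def2-SVP in the gas phase that comes to -11.9 kcal/mol.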